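Two nitrogens, one bearing a vinyl group and the other an amino group, sit on a single carbon in the reaction `C=[CH:5][NH:3][CH:7](C)[NH:9]N>>[H]/[N:3]=[CH:7]\C.C=[CH:5][NH:9]N`. The steps classed with this one are steps that start from one molecule, taken from a public data set and computed anew; they share one pattern of bonds with it: a carbon-nitrogen bond forms, two carbon-nitrogen bonds break and a carbon-nitrogen single bond becomes a double bond. In the steps of one class the same bonds change and the same ones share an atom; the members have at most 10 non-hydrogen atoms.

What sits at the reacting atoms of the reactant? C7 is a saturated carbon that carries a methyl group and a hydrogen besides N3 and N9. N3 bears a hydrogen and is joined to C5, the inner carbon of the vinyl group, whose other end is a methylene end. N9 bears a hydrogen and the amino group.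

Which bonds change between these atoms? N3-C5 breaks, and N9-C5 forms in the same step. C7-N9 breaks, and C7-N3 rises to a double bond. At the saddle point the reacting atoms C5, N3, C7 and N9 form a ring of four atoms.

What comes out of the one molecule? Two molecules do. One is the imine `[H]/[N:3]=[CH:7]\C`, new in its double bond C7-N3, where N3 now bears one hydrogen and no carbon besides C7. The other is vinylhydrazine, `C=[CH:5][NH:9]N`, new in its bond N9-C5, where N9 now bears the vinyl group.

In this class one molecule passes through the saddle point; level, geometries and harmonic frequencies: B3LYP-D3(BJ)/def2-SVP; an ideal gas, 298.15 K, 1 atm; barriers count from the minimum at the reactant end of the path. From electronic to Gibbs free energy a barrier adds three changes: zero-point energy, thermal enthalpy, and entropy times minus the temperature. For this step the calculation gives 72.2 kcal/mol in electronic energy and 72.1 kcal/mol in free energy: its correction is -0.1 kcal/mol. Among 156 steps of this class the correction runs from -3.6 kcal/mol to -0.6 kcal/mol in four cases of five, with -1.9 kcal/mol as its median; the step told here lies over that range. The rule to carry over: electronic barrier less 1.9 kcal/mol gives the barrier in free energy, within 1.7 kcal/mol for at least four in five counted steps. Checked on this step itself: 70.3 kcal/mol from the rule, 72.1 kcal/mol from the calculation, a distance of 1.8 kcal/mol, outside the margin.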